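The forecaster could see the drawings, the bonds that change, the level and the medium, and it could see none of the calculated numbers. Here is the step: `c1c(cccc1)COCc1c(c(O)c(O)c(c1C)C)[CH:5]=[O:6].[C@@H]1(C(=O)[OH:9])CCC[N:8]1[C:7]1=[CH:4]COCC1>>c1cccc(COCc2c(c(c(O)c(O)c2[C@@H:5]([C@H:4]2/[C:7](CCOC2)=[N+:8]2\CCC[C@H]2C([O-:9])=O)[OH:6])C)C)c1`. The drawing shows an addition of a proline enamine to an aldehyde. On the left stand two molecules. The substrate is a benzene ring carrying the aldehyde carbon C5 and its oxygen O6. In the pyranone proline enamine, N8 stands on C7, C7 is double-bonded to C4, and the acid group holds H9 on O9. On the right, C5-C4 forms, O6-H9 forms and H9-O9 breaks. C7-C4 turns into a single bond, N8-C7 becomes double and C5-O6 becomes single. The product carries a positive formal charge on N8 and a negative formal charge on O9.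

The forecaster reasoned that the addition without the acid would create separated charges, at high cost in the gas phase. It reasoned that proton delivery to O6 would neutralise the developing alkoxide and leave a compact ion pair of iminium and carboxylate. The forecaster thought that this should keep the barrier in check. It thought that the ring hydroxyl and alkyl groups would make the aldehyde a weaker electrophile. The forecaster judged that the ring oxygen near C4 should slightly reduce the nucleophilicity of the enamine. It expected the two partners to be well bound through the acid and the carbonyl oxygen before reaction. The forecaster judged these points and named one figure for the barrier, counted as electronic energy.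

The forecaster reasoned that the saddle point should fall where carbon-carbon bonding has put enough charge on O6 for it to compete with the carboxylate as a base. It reasoned that an alkoxide-like oxygen should be a far stronger base than a carboxylate. The forecaster expected H9 to be roughly shared between O9 and O6. It expected the two distances to be close to one another, with H9-O9 slightly the longer.

The source of both energies and geometries is OrbMol v2, a neural network potential. The scale is gas-phase electronic energy, from the partners' complex. The addition costs a barrier of 12.4 kcal/mol; the blind forecast of 14.0 kcal/mol for the barrier was 1.6 kcal/mol too high. Between the two sides lies a reaction energy of -2.9 kcal/mol, from one end of the path to the other. The barrier is counted from one conformer and arrangement of the partners, and a lower one is not ruled out.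

Now the bonds. GFN2-xTB provided the bond orders, of Wiberg's kind. The saddle point has C5-C4 measuring 1.96 Å at the transition state, and the product has C5-C4 of length 1.58 Å in the path's last minimum. The same carbon-carbon contact carries a C5-C4 bond order of 0.44 at the saddle. The neighbouring bonds show a C7-C4 bond order of 1.33, an N8-C7 bond order of 1.37 and a C5-O6 bond order of 1.34.

Then the proton, on the acid side. The reactant has H9-O9 measuring 0.98 Å at the start of the path, and the saddle point has H9-O9 at 1.04 Å at the transition state. The guess of 1.22 Å for H9-O9 proved 0.18 Å too long. The two bonds to H9 carry an H9-O9 bond order of 0.67 and an O6-H9 bond order of 0.17. On the aldehyde side, the product has O6-H9 measuring 1.00 Å at the product end of the path, and the saddle point has O6-H9 measuring 1.48 Å at the saddle point. The forecast of 1.20 Å for O6-H9 turned out 0.28 Å too short. The potential imitates ωB97M-V with def2-TZVPD. A correction fitted to DFT on similar steps lowered the energy of the saddle point by three tenths of a kcal/mol. The electronic energies include no zero-point energy, and a hydrogen moves in this step. Not drawn is a hydrogen bond at all three points, from a hydroxyl hydrogen of the substrate to O6.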